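The reaction as drawn is `C1CN(c2nc3c(c(c[c:9]([Cl:8])c3)C)o2)CCN1C.[O-:7][c:5]1ccccc1>>o1c(nc2c[c:9](cc(c12)C)[O:7][c:5]1ccccc1)N1CCN(C)CC1.[Cl-:8]`. In the substrate, C9 is a ring carbon bearing Cl8, and its two ring neighbours each carry a hydrogen. Beyond them stand the carbon with the methyl group on one side and, on the other, the fusion carbon with the ring nitrogen. The oxygen of the fused ring sits on the second fusion carbon, and the carbon between that oxygen and the ring nitrogen carries a piperazine ring, whose other nitrogen bears a methyl group. The phenoxide holds its negative charge on O7, which is bonded to C5 of a phenyl ring. As drawn, C9-O7 forms and C9-Cl8 breaks.

The drawing shows an attack by an anionic nucleophile at an aromatic carbon that carries a halogen.

How high is the barrier of this step? How does the figure change with the kind of energy, and with the place where the count begins? What energy separates the two sides?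

Take the height. Throughout, counting starts at the separate molecules, with gas-phase electronic energy, except where stated. The origin of both energies and geometries is a neural network potential named OrbMol v2. The calculation assigns this step a barrier of 16.6 kcal/mol, in electronic energy, above the separated molecules. The path was followed from a single initial conformer.

What does the kind of energy change? The treatment of low modes after Grimme gives each vibration an entropy between that of a harmonic oscillator and that of a free rotor, closer to the rotor the softer the vibration, and keeps zero-point energy and enthalpy harmonic. The barrier counted from the separated molecules goes up by 14.2 kcal/mol when free energy (low modes treated after Grimme, 298 K, 1 atm) takes the place of electronic energy. The step then stands at a barrier of 30.8 kcal/mol, in free energy, above the isolated molecules.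

Does the place where the count begins matter? Two partners offer a second zero. The electronic barrier is 21.7 kcal/mol higher from the complex of both partners than from the isolated molecules. The step accordingly shows a barrier of 38.3 kcal/mol, in electronic energy, above the complex of both partners. Beside it stands a barrier of 38.0 kcal/mol, in free energy, above the two partners' complex.

Where does the step lead in energy? This reaction has a reaction energy of -11.2 kcal/mol, in electronic energy, from the first minimum to the last, with the products still together as one complex (a count from the complex of the reactants, not from the isolated molecules). The potential imitates ωB97M-V with def2-TZVPD. To agree with DFT on steps of this kind, the energy of the saddle point was lowered by three tenths of a kcal/mol.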